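`C[C:3](=[CH2:8])[C:4](F)=[CH2:2].COC(=O)C[CH:5]=[O:9]`

The ring where the bonds change holds six atoms: C2, C4, C3, C8, O9 and C5. Four of them come from the diene `C[C:3](=[CH2:8])[C:4](F)=[CH2:2]`. C2 and C8 are its two methylene ends, C4 bears the fluorine and C3 bears the methyl group. The other two are the carbon and the oxygen of the aldehyde group in `COC(=O)C[CH:5]=[O:9]`, and the ester group hangs off C5 through a methylene.

There are two ways to lay the carbonyl across the diene ends. Here is path 4 as drawn: `C[C:3](=[CH2:8])[C:4](F)=[CH2:2].COC(=O)C[CH:5]=[O:9]>>COC(=O)C[C@@H:5]1[CH2:2][C:4](F)=[C:3](C)[CH2:8][O:9]1`. Two bonds form, C2-C5 and C8-O9. In the drawing, C4-C3 rises to a double bond, while C2-C4, C3-C8 and C5-O9 each drop to a single bond.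

Path 2 pairs the ends the other way: `C[C:3](=[CH2:8])[C:4](F)=[CH2:2].COC(=O)C[CH:5]=[O:9]>>COC(=O)C[C@@H:5]1[CH2:8][C:3](C)=[C:4](F)[CH2:2][O:9]1`. Now C8-C5 and C2-O9 form. C3-C4 rises to a double bond, while C8-C3, C4-C2 and C5-O9 each drop to a single bond.

Each pairing also comes under two names. Paths 4 and 2 are exo; paths 3 and 1 are endo. Path 3 makes the bonds of path 4 and path 1 makes those of path 2, and each endo product has the opposite drawn configuration at C5: `COC(=O)C[C@H]1CC(F)=C(C)CO1` and `COC(=O)C[C@H]1CC(C)=C(F)CO1`. These are the mirror images of the drawn exo products, but the hand shown is arbitrary, since each path gives both enantiomers.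

So, four questions to keep in view. How far have the new bonds come at each saddle point? How high is each barrier? Does either the pairing or the name separate the paths? Which new bond has come further on each one?

Start with the exo route to `COC(=O)C[C@@H:5]1[CH2:2][C:4](F)=[C:3](C)[CH2:8][O:9]1`. The optimised structure has lengths of 2.05 Å for C2-C5 and 2.04 Å for C8-O9 at the transition state of path 4. Bond orders are Wiberg bond orders in the IAO basis, at B3LYP-D3(BJ)/def2-SVP. On that count, the two forming bonds have made 42% of their change in bond order on average at the transition state of path 4. Unless something else is named, an energy here is an electronic energy at ωB97M-V/def2-TZVP on geometries from B3LYP-D3(BJ)/def2-SVP in the gas phase and a barrier is counted from the separated molecules. This route has a barrier on path 4 of 25.0 kcal/mol in electronic energy above the separated molecules at ωB97M-V/def2-TZVP//B3LYP-D3(BJ)/def2-SVP in the gas phase.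

Next, the exo route to `COC(=O)C[C@@H:5]1[CH2:8][C:3](C)=[C:4](F)[CH2:2][O:9]1`. Its saddle point shows lengths of 1.98 Å for C8-C5 and 2.10 Å for C2-O9 at the transition state of path 2. Going by bond order, the two forming bonds have made 42% of their change in bond order on average. The energy to note down here is a barrier on path 2 of 25.2 kcal/mol in electronic energy above the separated molecules at ωB97M-V/def2-TZVP//B3LYP-D3(BJ)/def2-SVP in the gas phase.

Now the endo routes. With the pairing of path 4, the calculation finds lengths of 1.99 Å for C2-C5 and 2.11 Å for C8-O9 at the transition state of path 3. For this structure, the two forming bonds have made 41% of their change in bond order on average. That route comes to a barrier on path 3 of 24.3 kcal/mol in electronic energy above the separated molecules at ωB97M-V/def2-TZVP//B3LYP-D3(BJ)/def2-SVP in the gas phase.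

With the pairing of path 2, the optimised geometry has lengths of 2.00 Å for C8-C5 and 2.09 Å for C2-O9 at the transition state of path 1. Here too the bond orders give a figure: the two forming bonds have made 42% of their change in bond order on average. The last route has a barrier on path 1 of 25.7 kcal/mol in electronic energy above the separated molecules at ωB97M-V/def2-TZVP//B3LYP-D3(BJ)/def2-SVP in the gas phase.

Now the verdict, taking paths 3 and 4 side by side. The barrier in electronic energy above the separated molecules at ωB97M-V/def2-TZVP//B3LYP-D3(BJ)/def2-SVP in the gas phase of path 4 and that of path 3 lie 0.7 kcal/mol apart, which counts as about the same. Path 3 and path 4 lie too close to name a winner. All four paths span a range of 1.4 kcal/mol between the lowest and the highest value of the barrier in electronic energy above the separated molecules at ωB97M-V/def2-TZVP//B3LYP-D3(BJ)/def2-SVP in the gas phase in the series.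

Two further pairs are worth writing down. For the two endo routes, from path 3 to path 1 the barrier in electronic energy above the separated molecules at ωB97M-V/def2-TZVP//B3LYP-D3(BJ)/def2-SVP in the gas phase goes up by 1.4 kcal/mol, from 24.3 kcal/mol to 25.7 kcal/mol. For the pairing that makes C8-C5, the barrier in electronic energy above the separated molecules at ωB97M-V/def2-TZVP//B3LYP-D3(BJ)/def2-SVP in the gas phase on path 2, 25.2 kcal/mol, and that on path 1, 25.7 kcal/mol, are about the same.

What about the balance between the two new bonds at each saddle point? In rising order of the synchronicity at the transition state: path 1, 0.78, and path 3, 0.78, and path 2, 0.79, about the same; path 4, 0.85. Which of the new bonds has come further on path 3? At the transition state of path 3, C8-O9 is less advanced than C2-C5. And on path 2? At the transition state of path 2, C2-O9 is less advanced than C8-C5. And on path 1? At the transition state of path 1, C2-O9 is less advanced than C8-C5.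

Where along the way does the saddle point stand? The transition state is central in all four paths.

Last item for these notes: the products themselves, the four rings as drawn above. How do their energies line up against the starting molecules? In rising order of the reaction energy in electronic energy between the separate, relaxed molecules of the two sides at ωB97M-V/def2-TZVP//B3LYP-D3(BJ)/def2-SVP in the gas phase: path 3, -30.1 kcal/mol, and path 4, -30.1 kcal/mol, about the same; path 1, -28.9 kcal/mol, and path 2, -28.9 kcal/mol, about the same.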